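Which bond moves first in this step? I write the step out: `COc1ccc([S@@:1](=O)[O:6][CH2:8][C:7]#[C:9]C)cc1>>COc1ccc([S:1](=O)([C:9](C)=[C:7]=[CH2:8])=[O:6])cc1`. As drawn, from left to right, this step is a [2,3] rearrangement of a propargyl sulfinate to an allenyl sulfone.

I read the left side. S1 carries the aromatic ring with its methoxy group, one oxygen drawn double, and O6. O6 links to the methylene carbon C8. C8 is bonded to C7, and C7 is triple-bonded to C9, which holds a methyl group. Now the right side. S1 holds C9 directly, and O6 is a second doubly bonded oxygen on sulfur. C9, C7 and C8 form a chain of two double bonds.

Two bonds are at stake. C9-S1 forms. C8-O6 breaks. The neighbouring bonds are redrawn as well: C9-C7 goes from triple to double, C7-C8 gains double-bond character, and O6-S1 gains double-bond character. The methyl group sits on C9, the atom that S1 must reach. C8 carries two hydrogens.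

Five atoms take part: S1, O6, C8, C7 and C9. At the transition state they form a ring. How long are the two reacting bonds there? The optimised structure has lengths of 1.94 Å for C9-S1 and 1.62 Å for C8-O6 at the transition state. For scale, I set beside them a C8-O6 distance of 1.43 Å at the reactant end of the path and a C9-S1 distance of 1.82 Å at the product end of the path.

Bond orders are Wiberg bond orders in the IAO basis and charges are IAO charges, at B3LYP-D3(BJ)/def2-SVP. How far has each bond come? C9-S1 has made 83% of its change in bond order at the transition state. C8-O6 has made 27% of its change in bond order. As for the sequence, along the path C9-S1 changes before C8-O6.

Where does that leave the saddle point between reactant and product? On average the two forming and breaking bonds stand at 55% of their change in bond order at the transition state, and the saddle point is central. Is there a halt on the way? The path has a single stage.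

What does the motion through the saddle point look like? The structure has a single imaginary frequency of 180i cm-1. C8-O6 makes up 73% of the stretching of the two forming and breaking bonds in the imaginary mode.

What happens to the charge at the two ends of the new bond? I set S1 with a charge of 1.24 e at the reactant end of the path beside S1 with a charge of 1.67 e at the transition state. At the other end, I set C9 with a charge of -0.03 e at the reactant end of the path beside C9 with a charge of -0.18 e at the transition state.

Now the energy. Unless something else is named, an energy here is a free energy (harmonic, 1 M) at ωB97M-V/def2-TZVP on geometries from B3LYP-D3(BJ)/def2-SVP in the gas phase and a barrier is counted from the minimum at the reactant end of the path. How high is the climb? It comes out as a 30.0 kcal/mol barrier in free energy (harmonic, 1 M) above the minimum at the reactant end of the path at ωB97M-V/def2-TZVP//B3LYP-D3(BJ)/def2-SVP in the gas phase. And where does the step end? It closes with a reaction energy that comes to -10.5 kcal/mol in free energy (harmonic, 1 M) between the minima at the two ends of the path at ωB97M-V/def2-TZVP//B3LYP-D3(BJ)/def2-SVP in the gas phase.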